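`Cl[C:2]#[N+:8][O-:5].CC(=O)[C:1]1=[CH:6]CCCC1`

The bonds to make and to change run between the labelled atoms C1, C2, O5, C6 and N8 of this reaction: `Cl[C:2]#[N+:8][O-:5].CC(=O)[C:1]1=[CH:6]CCCC1>>CC(=O)[C@:1]12CCCC[C@H:6]1[O:5][N:8]=[C:2]2Cl`. As drawn, from left to right, this step is a 1,3-dipolar cycloaddition of a nitrile oxide to an alkene.

The nitrile oxide is a short chain of four heavy atoms: a chlorine on C2, C2 triple-bonded to N8, and N8 bonded to O5. As drawn, N8 carries a positive formal charge and O5 a negative one. The alkene partner is a cyclohexene, a six-membered carbon ring with one double bond, C1-C6. C1 carries an acetyl group, a methyl ketone joined through its carbonyl carbon, and has no hydrogen. C6 carries one hydrogen. The rest of the ring is four methylene groups.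

Two bonds have to be made. C2-C1 forms, joining the carbon end of the nitrile oxide to the alkene carbon with the acetyl group. O5-C6 forms, joining the oxygen end to the alkene carbon with the hydrogen. C1-C6 drops to a single bond. C2-N8 goes from a triple bond to a double bond. Nothing leaves: every atom of both molecules ends up in the one product. At the saddle point the reacting atoms form a ring of five atoms, and the acetyl group's carbonyl there is s-trans to the reacting C1-C6 double bond.

The product has a new five-membered ring, running C1, C2, N8, O5, C6, fused to the six-membered carbon ring along C1-C6, and it carries no formal charges. C1 now has four carbon neighbours: the acetyl carbon, C2, C6 and a ring methylene. C6 bears O5 and its hydrogen. C2 keeps its chlorine. Both C1 and C6 are drawn as stereocentres.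

Geometries from B3LYP-D3(BJ)/def2-SVP; on them electronic energies in the gas phase, barriers from the separated molecules. Between B3LYP-D3(BJ)/def2-SVP and B3LYP-D3(BJ)/def2-TZVP this step's barrier moves by +3.5 kcal/mol: from 2.6 kcal/mol to 6.1 kcal/mol. Of its class 1,453 steps are computed alike: for them that move has a median of +2.9 kcal/mol, and eight of ten lie between +2.1 kcal/mol and +4.0 kcal/mol: this step lies inside that span. In eight of ten or more of these steps the class's median, added to the barrier at B3LYP-D3(BJ)/def2-SVP, gave the barrier at B3LYP-D3(BJ)/def2-TZVP to within 1.1 kcal/mol: on a next step of the class computed alike allow for that much. On this step itself 2.6 kcal/mol with the median added gives 5.5 kcal/mol, 0.6 kcal/mol from the 6.1 kcal/mol at B3LYP-D3(BJ)/def2-TZVP: within that allowance.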